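`O=[S@@:2](C1OCCO1)[O:1][CH2:5][C:4]#[CH:6]`

In the sulfinate ester, S2 bears a doubly bonded oxygen, O1, and a carbon of a five-membered ring that holds two oxygens. O1 links S2 to the methylene carbon C5. C5 is joined to the alkyne carbon C4, and C6 is the terminal alkyne carbon with its one hydrogen. The reaction as drawn is `O=[S@@:2](C1OCCO1)[O:1][CH2:5][C:4]#[CH:6]>>O=[S@:2](C1OCCO1)([CH:6]=[C:4]=[CH2:5])=[O:1]`. The step drawn here, read from left to right, is a [2,3] rearrangement of a propargyl sulfinate to an allenyl sulfone.

The new bond C6-S2 forms and C5-O1 breaks in the same step. C4-C5 gains double-bond character, O1-S2 rises to a double bond, and the triple bond C6-C4 drops to a double bond. At the transition state the reacting atoms form a ring of five atoms.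

From the structures, the forecaster expected two demands on the barrier: the linear alkyne would have to bend, and sulfur would have to go from pyramidal three-coordinate to tetrahedral four-coordinate. The forecaster reasoned that the ring carbon with its two oxygens would make the sulfur lone pair less nucleophilic and raise the barrier a little. For the overall change, the forecaster judged that forming the strongly polarised sulfonyl group would be a large gain. It thought the change from alkyne to allene would be roughly thermoneutral to slightly favourable, so the net reaction should be distinctly downhill.

The height of the climb needs a convention: energies are given in electronic energy at ωB97M-V/def2-TZVP//B3LYP-D3(BJ)/def2-SVP in the gas phase, unless something else is named, and a barrier is counted from the reactant at its lowest located minimum. The calculation gives a barrier of 29.0 kcal/mol in electronic energy above the reactant at its lowest located minimum at ωB97M-V/def2-TZVP//B3LYP-D3(BJ)/def2-SVP in the gas phase. The blind forecast of 28.0 kcal/mol for the barrier in electronic energy above the reactant at its lowest located minimum at ωB97M-V/def2-TZVP//B3LYP-D3(BJ)/def2-SVP in the gas phase was 1.0 kcal/mol too low, which counts as a hit.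

The zero-point term comes in with a barrier of 28.4 kcal/mol in electronic energy with zero-point energy above the reactant at its lowest located minimum at ωB97M-V/def2-TZVP//B3LYP-D3(BJ)/def2-SVP in the gas phase. Enthalpy comes next, with a barrier of 27.8 kcal/mol in enthalpy above the reactant at its lowest located minimum at ωB97M-V/def2-TZVP//B3LYP-D3(BJ)/def2-SVP in the gas phase. The free energy of activation is the difference in Gibbs free energy between the transition state and the reactant. The harmonic treatment gives a barrier of 29.3 kcal/mol in free energy (harmonic, 1 atm) above the reactant at its lowest located minimum at ωB97M-V/def2-TZVP//B3LYP-D3(BJ)/def2-SVP in the gas phase. The low-mode treatment gives a barrier of 29.0 kcal/mol in free energy (low modes after Grimme, 1 atm) above the reactant at its lowest located minimum at ωB97M-V/def2-TZVP//B3LYP-D3(BJ)/def2-SVP in the gas phase. For the other standard state, the harmonic treatment gives a barrier of 29.3 kcal/mol in free energy (harmonic, 1 M) above the reactant at its lowest located minimum at ωB97M-V/def2-TZVP//B3LYP-D3(BJ)/def2-SVP in the gas phase, and the low-mode treatment gives a barrier of 29.0 kcal/mol in free energy (low modes after Grimme, 1 M) above the reactant at its lowest located minimum at ωB97M-V/def2-TZVP//B3LYP-D3(BJ)/def2-SVP in the gas phase.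

Now the level of theory. With the saddle point and the minima on both sides kept as optimised at B3LYP-D3(BJ)/def2-SVP, the barrier in electronic energy above the reactant at its lowest located minimum in the gas phase comes to 34.5 kcal/mol at B3LYP-D3(BJ)/def2-SVP, 30.8 kcal/mol at B3LYP-D3(BJ)/6-31G(d), 35.6 kcal/mol at ωB97X-D/def2-SVP and 29.0 kcal/mol at ωB97M-V/def2-TZVP. A change of basis set is one move: going from B3LYP-D3(BJ)/def2-SVP to B3LYP-D3(BJ)/6-31G(d)//B3LYP-D3(BJ)/def2-SVP, in electronic energy in the gas phase, lowers the barrier, counted from the reactant at its lowest located minimum, by 3.7 kcal/mol. A change of functional is another: going from B3LYP-D3(BJ)/def2-SVP to ωB97X-D/def2-SVP//B3LYP-D3(BJ)/def2-SVP, in electronic energy in the gas phase, raises the barrier, counted from the reactant at its lowest located minimum, by 1.1 kcal/mol.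

The step leads on to the allenyl sulfone. It has a reaction energy of -14.4 kcal/mol in electronic energy between the minima at the two ends of the path at ωB97M-V/def2-TZVP//B3LYP-D3(BJ)/def2-SVP in the gas phase. The geometry's level gives a reaction energy of -2.3 kcal/mol in electronic energy between the minima at the two ends of the path at B3LYP-D3(BJ)/def2-SVP in the gas phase. Another count gives a reaction energy of -12.9 kcal/mol in electronic energy between the separate, relaxed molecules of the two sides at ωB97M-V/def2-TZVP//B3LYP-D3(BJ)/def2-SVP in the gas phase. The blind forecast of -22.0 kcal/mol for the reaction energy in electronic energy between the separate, relaxed molecules of the two sides at ωB97M-V/def2-TZVP//B3LYP-D3(BJ)/def2-SVP in the gas phase was 9.1 kcal/mol too low.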